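How high is the barrier of this step, when one saddle point can be quoted as several different numbers? The reaction as drawn is `O=[N+]([O-])[c:9]1nc[cH:6][n:4][n:5]1.CC(C)(C)C[C:7]#[CH:3]>>CC(C)(C)C[c:7]1[cH:6]cn[c:9]([N+](=O)[O-])[cH:3]1.[N:4]#[N:5]`. In the ring of `O=[N+]([O-])[c:9]1nc[cH:6][n:4][n:5]1`, C9 carries the nitro group and is bonded to N5, while C6 carries a hydrogen and is bonded to N4; N4 and N5 are bonded to each other. In `[CH:3]#[C:7]CC(C)(C)C`, C3 and C7 are the two ends of the triple bond: C3 carries a hydrogen, and C7 carries a methylene group that bears a tert-butyl group. C9-C3 and C6-C7 are the new bonds. C9-N5 and N4-C6 break, and N4 and N5 leave as dinitrogen.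

As drawn, from left to right, this step is a Diels-Alder reaction of a triazine or pyridazine with an alkyne in which dinitrogen leaves in the same kinetic step. From the saddle point the path followed at this level leads down to the aromatic ring and dinitrogen and passes the bicyclic adduct's geometry without stopping at a minimum.

What height belongs to this one saddle point, and how far does the figure move with the kind of energy and the level of theory? Unless something else is named, an energy here is an electronic energy at ωB97M-V/def2-TZVP on geometries from B3LYP-D3(BJ)/def2-SVP in the gas phase and a barrier is counted from the separated molecules. The calculation gives this step a 19.7 kcal/mol barrier at ωB97M-V/def2-TZVP//B3LYP-D3(BJ)/def2-SVP in the gas phase, in electronic energy, above the separated molecules.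

Zero-point energy is the first addition, and with it the step has a 20.3 kcal/mol barrier at ωB97M-V/def2-TZVP//B3LYP-D3(BJ)/def2-SVP in the gas phase, in electronic energy with zero-point energy, above the separated molecules. Going from electronic energy to electronic energy with zero-point energy at B3LYP-D3(BJ)/def2-SVP in the gas phase moves the barrier, counted from the separated molecules, by 0.6 kcal/mol: the two values count as about the same. Enthalpy comes next, with a 19.8 kcal/mol barrier at ωB97M-V/def2-TZVP//B3LYP-D3(BJ)/def2-SVP in the gas phase, in enthalpy, above the separated molecules. Going from electronic energy to enthalpy at B3LYP-D3(BJ)/def2-SVP in the gas phase moves the barrier, counted from the separated molecules, by 0.1 kcal/mol: the two values count as about the same. And the free energy? Here the step shows a 33.5 kcal/mol barrier at ωB97M-V/def2-TZVP//B3LYP-D3(BJ)/def2-SVP in the gas phase, in free energy (harmonic, 1 atm), above the separated molecules. Going from electronic energy to free energy (harmonic, 1 atm) at B3LYP-D3(BJ)/def2-SVP in the gas phase raises the barrier, counted from the separated molecules, by 13.8 kcal/mol.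

The treatment of low modes after Grimme places the entropy of each vibration between that of a harmonic oscillator and that of a free rotor, closer to the rotor the softer the vibration, while zero-point energy and enthalpy stay harmonic. This treatment gives the step a 34.4 kcal/mol barrier at ωB97M-V/def2-TZVP//B3LYP-D3(BJ)/def2-SVP in the gas phase, in free energy (low modes after Grimme, 1 atm), above the separated molecules. Going from electronic energy to free energy (low modes after Grimme, 1 atm) at B3LYP-D3(BJ)/def2-SVP in the gas phase raises the barrier, counted from the separated molecules, by 14.7 kcal/mol.

The standard state is the remaining choice, and the harmonic treatment now gives a 31.6 kcal/mol barrier at ωB97M-V/def2-TZVP//B3LYP-D3(BJ)/def2-SVP in the gas phase, in free energy (harmonic, 1 M), above the separated molecules. Going from electronic energy to free energy (harmonic, 1 M) at B3LYP-D3(BJ)/def2-SVP in the gas phase raises the barrier, counted from the separated molecules, by 11.9 kcal/mol. With low modes after Grimme, the step has a 32.5 kcal/mol barrier at ωB97M-V/def2-TZVP//B3LYP-D3(BJ)/def2-SVP in the gas phase, in free energy (low modes after Grimme, 1 M), above the separated molecules. Going from electronic energy to free energy (low modes after Grimme, 1 M) at B3LYP-D3(BJ)/def2-SVP in the gas phase raises the barrier, counted from the separated molecules, by 12.8 kcal/mol.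

What happens when the geometries stay and the level of theory changes? Keeping the structures of the saddle point and of the minima on both sides as B3LYP-D3(BJ)/def2-SVP gave them, the barrier in electronic energy above the separated molecules in the gas phase is 15.6 kcal/mol at B3LYP-D3(BJ)/def2-SVP, 20.1 kcal/mol at M06-2X/def2-TZVP, 15.4 kcal/mol at PBE0-D3(BJ)/def2-TZVP and 19.7 kcal/mol at ωB97M-V/def2-TZVP. Going from B3LYP-D3(BJ)/def2-SVP to M06-2X/def2-TZVP//B3LYP-D3(BJ)/def2-SVP, in electronic energy in the gas phase, raises the barrier, counted from the separated molecules, by 4.5 kcal/mol. Going from B3LYP-D3(BJ)/def2-SVP to PBE0-D3(BJ)/def2-TZVP//B3LYP-D3(BJ)/def2-SVP, in electronic energy in the gas phase, moves the barrier, counted from the separated molecules, by 0.2 kcal/mol: the two values count as about the same.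

Where does the step lead? The step shows a -101.7 kcal/mol reaction energy at B3LYP-D3(BJ)/def2-SVP in the gas phase, in electronic energy, between the minima at the two ends of the path. It has a -104.3 kcal/mol reaction energy at ωB97M-V/def2-TZVP//B3LYP-D3(BJ)/def2-SVP in the gas phase, in electronic energy, between the minima at the two ends of the path.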